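Take the reactant as drawn, `CO/[CH:7]=[CH:8]/[CH2:6][O:1][C:4](C)=[CH2:2]`, and read along the chain with me. What sits on the atoms that will react? C4 carries a methyl group, is bonded to O1 and has a double bond to the methylene end C2. O1 is joined to C6, a methylene carbon, and C6 is joined to C8. C8 has a double bond to C7, and C7 carries a methoxy group, drawn trans across that double bond. That gives you six atoms in a row: C2, C4, O1, C6, C8, C7.

Which bonds change? C2-C7 forms and O1-C6 breaks. C4-O1 rises to a double bond and C6-C8 rises to a double bond, while C2-C4 drops to a single bond and C8-C7 drops to a single bond. The whole step is `CO/[CH:7]=[CH:8]/[CH2:6][O:1][C:4](C)=[CH2:2]>>CO[C@H:7]([CH2:2][C:4](C)=[O:1])[CH:8]=[CH2:6]`.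

Where is the fork, then, if the bonds are the same on both sides? It lies in the name of the path. The reacting atoms form a ring of six atoms at the transition state, and one path goes through a chair and the other through a boat. The chair path ends at `[CH2:6]=[CH:8][C@@H:7]([CH2:2][C:4](C)=[O:1])OC` and the boat path at `[CH2:6]=[CH:8][C@H:7]([CH2:2][C:4](C)=[O:1])OC`, and you can see that these two drawings differ at C7 alone, in the configuration of the carbon bearing the methoxy group. They are mirror images, and the hand drawn is arbitrary: the reactant is achiral, so each path gives both enantiomers.

What would you expect from the structures alone? The forecaster reasoned that the chair would keep the forming and breaking bonds staggered. The forecaster argued that the boat would force the two halves of the array to eclipse each other. The forecaster thought that neither the methyl group nor the methoxy group would be large enough to penalise the chair. The forecaster reasoned that no ring or tether would force the boat here. The forecaster expected that the chair path would have the clearly lower barrier, and it guessed that the gap would be of the size typical of open-chain shifts.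

Barriers are counted from the reactant at its lowest located minimum; unless something else is named they are given in electronic energy, in the gas phase, at ωB97M-V/def2-TZVP//B3LYP-D3(BJ)/def2-SVP. Start with the two computed barriers: the blind forecast that the chair path would have the lower barrier holds: the barrier in electronic energy above the reactant at its lowest located minimum at ωB97M-V/def2-TZVP//B3LYP-D3(BJ)/def2-SVP in the gas phase on the chair path, 32.9 kcal/mol, is lower than that on the boat path, 35.2 kcal/mol. As for the size of the gap, the blind forecast of 5.0 kcal/mol for the gap by which the chair path would lie below the other, both barriers taken in electronic energy above the reactant at its lowest located minimum at ωB97M-V/def2-TZVP//B3LYP-D3(BJ)/def2-SVP in the gas phase, came out 2.7 kcal/mol too large. On the fork itself, the chair path is favoured over the boat path, of the paths computed, and the barrier in electronic energy above the reactant at its lowest located minimum at ωB97M-V/def2-TZVP//B3LYP-D3(BJ)/def2-SVP in the gas phase of the boat path lies 2.3 kcal/mol above that of the chair path.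

Next, the product side of each path. What does the reaction energy look like for the two products? The reaction energy in electronic energy between the separate, relaxed molecules of the two sides at ωB97M-V/def2-TZVP//B3LYP-D3(BJ)/def2-SVP in the gas phase on the chair path, -16.1 kcal/mol, and that on the boat path, -16.1 kcal/mol, are about the same.

Now go back to the transition states, the ring of six atoms on each path. Charges are IAO charges and bond orders are Wiberg bond orders in the IAO basis, at B3LYP-D3(BJ)/def2-SVP. Where along the path does each one stand? The transition state is central in both paths. Then ask about the two bonds that form and break, C2-C7 and O1-C6, on each path. At the chair transition state, C2-C7 is less advanced than O1-C6, and at the boat transition state, O1-C6 is further along than C2-C7. What about the synchronicity of each structure? The synchronicity at the boat transition state, 0.59, is smaller than that at the chair transition state, 0.66. For the bond progress and the charges, the two paths are about the same in the mean share of their change in bond order that the two forming and breaking bonds have made, the charge on C2, the charge on O1, the charge on C6 and the charge on C7, all at the transition state.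

And the barriers at the level of the geometries? The barrier in electronic energy above the reactant at its lowest located minimum at B3LYP-D3(BJ)/def2-SVP in the gas phase on the boat path, 28.6 kcal/mol, is higher than that on the chair path, 27.0 kcal/mol.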